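Which bonds have to be made, and which broken, in `Fc1c(F)c(F)c([C:4]#[N+:5][CH2-:3])c(F)c1F.C1CC[C:9](=[O:8])C1>>Fc1c(F)c(F)c([C:4]2=[N:5][CH2:3][O:8][C:9]23CCCC3)c(F)c1F`? Two bonds form: C4-C9 joins the carbon bearing the pentafluorophenyl ring to the carbonyl carbon of cyclopentanone, and C3-O8 joins the methylene end to the carbonyl oxygen. No bond is drawn as breaking, while C9-O8 drops to a single bond and C4-N5 drops from a triple to a double bond. The product holds a new five-membered ring.

The step drawn here, read from left to right, is a 1,3-dipolar cycloaddition of a nitrile ylide to a carbonyl group.

A sceptic asks what has to be known before a barrier means anything. How high is the saddle point, and above what? Which kind of energy is being quoted? Do the same structures give the same height at another level?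

A barrier needs a stated zero and a stated kind of energy. For what comes, here the level is ωB97M-V/def2-TZVP//B3LYP-D3(BJ)/def2-SVP in the gas phase, energies are told in electronic energy and a barrier is measured from the separated molecules, save where something else is named. The saddle point of this step presents a barrier that comes to 6.5 kcal/mol in electronic energy above the separated molecules at ωB97M-V/def2-TZVP//B3LYP-D3(BJ)/def2-SVP in the gas phase.

That is one number among several. Zero-point energy is the first thing to ask about, and with it the step shows a barrier that comes to 8.2 kcal/mol in electronic energy with zero-point energy above the separated molecules at ωB97M-V/def2-TZVP//B3LYP-D3(BJ)/def2-SVP in the gas phase. Enthalpy is next, and here the calculation has a barrier that comes to 7.7 kcal/mol in enthalpy above the separated molecules at ωB97M-V/def2-TZVP//B3LYP-D3(BJ)/def2-SVP in the gas phase. Then free energy: the same saddle point carries a barrier that comes to 21.0 kcal/mol in free energy (harmonic, 1 atm) above the separated molecules at ωB97M-V/def2-TZVP//B3LYP-D3(BJ)/def2-SVP in the gas phase. The barrier, counted from the separated molecules, rises by 14.5 kcal/mol when free energy (harmonic, 1 atm) takes the place of electronic energy at B3LYP-D3(BJ)/def2-SVP in the gas phase. How much hangs on the low modes? Treating them after Grimme yields a barrier that comes to 22.1 kcal/mol in free energy (low modes after Grimme, 1 atm) above the separated molecules at ωB97M-V/def2-TZVP//B3LYP-D3(BJ)/def2-SVP in the gas phase.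

The standard state still has to be named. The standard state of a free energy for dissolved species is the reference condition of unit molar concentration for every species, at which the free energy is quoted. Taken that way, the harmonic treatment has a barrier that comes to 19.1 kcal/mol in free energy (harmonic, 1 M) above the separated molecules at ωB97M-V/def2-TZVP//B3LYP-D3(BJ)/def2-SVP in the gas phase. The low-mode treatment has a barrier that comes to 20.3 kcal/mol in free energy (low modes after Grimme, 1 M) above the separated molecules at ωB97M-V/def2-TZVP//B3LYP-D3(BJ)/def2-SVP in the gas phase.

So far one level has spoken. What do others make of identical structures? One set of structures, the saddle point and the minima on both sides as optimised at B3LYP-D3(BJ)/def2-SVP, gives a barrier in electronic energy above the separated molecules in the gas phase of 3.8 kcal/mol at B3LYP-D3(BJ)/def2-SVP, 2.7 kcal/mol at B3LYP-D3(BJ)/6-31G(d), 5.5 kcal/mol at ωB97X-D/def2-SVP and 6.5 kcal/mol at ωB97M-V/def2-TZVP. Two comparisons with the geometry's own level remain to be asked for. In the first, in electronic energy in the gas phase, the change from B3LYP-D3(BJ)/def2-SVP to B3LYP-D3(BJ)/6-31G(d)//B3LYP-D3(BJ)/def2-SVP lowers the barrier, counted from the separated molecules, by 1.1 kcal/mol. In the second, in electronic energy in the gas phase, the change from B3LYP-D3(BJ)/def2-SVP to ωB97X-D/def2-SVP//B3LYP-D3(BJ)/def2-SVP raises the barrier, counted from the separated molecules, by 1.7 kcal/mol.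

Where does the step lead? The path ends with a reaction energy of -48.9 kcal/mol in electronic energy between the minima at the two ends of the path at ωB97M-V/def2-TZVP//B3LYP-D3(BJ)/def2-SVP in the gas phase. The calculation also reports a reaction energy of -39.8 kcal/mol in electronic energy between the minima at the two ends of the path at B3LYP-D3(BJ)/def2-SVP in the gas phase.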